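Which bonds change in `C[C:4]1(C)[C:9](=O)[CH:2]=[C:8]1c1ccoc1>>C[C:4](C)=[C:8](c1ccoc1)[CH:2]=[C:9]=O`, and what stands at the reacting atoms on each side?

As drawn, from left to right, this step is an electrocyclic ring opening of a cyclobutenone to a vinylketene.

C9-C4 is the bond that breaks, and no pair of atoms that stood apart in the reactant becomes bonded. C9-C2 rises to a double bond. C8-C4 rises to a double bond. C2-C8 drops to a single bond. The reactant is a four-membered carbon ring with a ketone group beside a ring double bond. Of the reacting atoms, C9 is the ketone carbon, C2 carries one hydrogen, C8 carries a furan ring, joined through a ring carbon that is not bonded to the furan oxygen, and C4 carries two methyl groups. The product has no such ring. Its reacting atoms form an open chain, with C4 and C9, neighbours in the reactant, at the two ends. At one end lies the ketene unit, in which C9 has double bonds to its oxygen and to C2. At the other end, the double bond between C4 and C8 is an alkene with four carbon substituents.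

Throughout this class one molecule becomes another; the geometries, the harmonic frequencies and the energies all come from one level, B3LYP-D3(BJ)/def2-SVP in the gas phase; both reaction energies are taken between the reactant and the product, each at its lowest located minimum, the reactant side's energy being taken off the product side's; 298.15 K, every species an ideal gas at 1 atm. A correction of -1.9 kcal/mol leads from this step's reaction energy of 3.6 kcal/mol in electronic energy to 1.7 kcal/mol in free energy. The number of molecules stays the same, so translation and nearly all rotation carry over: the entropy term alone comes to -1.2 kcal/mol; zero-point energy and thermal enthalpy make up the other -0.7 kcal/mol of the correction. Across all classes, over 14,077 computed steps in which one molecule becomes another (none larger than 26 non-hydrogen atoms), the correction has a median of 0.0 kcal/mol, and four in five lie between -1.7 kcal/mol and +2.8 kcal/mol; so a step of no known class is estimated by its electronic reaction energy unchanged, with 2.8 kcal/mol as the margin. -1.8 kcal/mol is the median correction of 919 counted steps of this one class; four in five of them lie from -2.7 kcal/mol to -0.9 kcal/mol; this step's own correction lies inside that range. To estimate the reaction energy in free energy of a further step of this class, take 1.8 kcal/mol off its electronic reaction energy and allow 0.9 kcal/mol, as far as that range reaches from the median; it is the correction's spread that the margin measures: how accurate the reaction energy is at this level is another matter. This step by the coarser rule: 3.6 kcal/mol unchanged, against 1.7 kcal/mol from the calculation, a gap of 1.9 kcal/mol, inside that rule's margin of 2.8 kcal/mol. The class's rule yields 3.6 kcal/mol less 1.8 kcal/mol, that is 1.8 kcal/mol, and leaves 0.1 kcal/mol to the computed 1.7 kcal/mol: inside the class's margin of 0.9 kcal/mol; the nearer estimate is the class's.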